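What is the barrier of the step `C[C:13]1=[CH:1][CH:10]=[C:12](C(F)(F)F)[CH2:9][CH2:11]1.Cl[C:3]#[CH:5]>>C[c:13]1[cH:1][cH:10][c:12](C(F)(F)F)[cH:9][cH:11]1.Cl[CH:3]=[CH2:5]`, and on what does that number depend?

Two bonds form, H9-C5 and H11-C3, and two break, H9-C9 and C11-H11. H9 moves from C9 to C5, and H11 moves from C11 to C3. The step drawn here, read from left to right, is a transfer of two hydrogens from a cyclohexadiene to an alkyne, drawn as one step.

The reactant ring has six members. C9 and C11 are neighbours in it, and each carries two hydrogens, of which it gives up one. C9 is joined to C12, which bears the trifluoromethyl group; C11 is joined to C13, which bears the methyl group. The drawn double bonds of the ring are C13-C1 and C10-C12. In the partner, chlorine is bonded to C3, and C5 carries one hydrogen. On the product side the ring is a benzene ring with the same two groups, and C5-C3 has gone from a triple to a double bond, with chlorine still on C3.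

How high is the saddle point of this step? From which point is that height counted? How far does the number move when the structures stay and the level of theory is exchanged?

Numbers need a convention: the level is ωB97M-V/def2-TZVP//B3LYP-D3(BJ)/def2-SVP in the gas phase, the energies are given in electronic energy and a barrier is counted from the separated molecules, unless something else is named. The calculation gives the step a 32.4 kcal/mol barrier above the separated molecules, in electronic energy at ωB97M-V/def2-TZVP//B3LYP-D3(BJ)/def2-SVP in the gas phase.

The first variable is the starting point of the count. The two partners also form a complex, the minimum at the reactant end of the path. Counted from there, the step carries a 36.4 kcal/mol barrier above the complex of the two partners, in electronic energy at ωB97M-V/def2-TZVP//B3LYP-D3(BJ)/def2-SVP in the gas phase. How far apart the two zeros lie can be read at the level of the geometries. Counted from the complex of the two partners the barrier in electronic energy at B3LYP-D3(BJ)/def2-SVP in the gas phase is 6.3 kcal/mol higher than counted from the separated molecules. The depth of the complex is no sharp number here: in a double-zeta basis close partners borrow each other's basis functions, and that lowers both the complex and the transition state by a few kcal/mol against the separated molecules.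

The second variable is the level of theory. With the saddle point and the minima on both sides kept as optimised at B3LYP-D3(BJ)/def2-SVP, the barrier in electronic energy above the separated molecules in the gas phase comes to 21.1 kcal/mol at B3LYP-D3(BJ)/def2-SVP, 19.0 kcal/mol at PBE0-D3(BJ)/def2-SVP, 22.6 kcal/mol at PBE0-D3(BJ)/def2-TZVP, 29.5 kcal/mol at ωB97X-D/6-311+G(d,p) and 32.4 kcal/mol at ωB97M-V/def2-TZVP.

Each of these can be set against the level on which the structures were optimised. The first comparison keeps the basis set and changes the functional: from B3LYP-D3(BJ)/def2-SVP to PBE0-D3(BJ)/def2-SVP//B3LYP-D3(BJ)/def2-SVP the barrier, counted from the separated molecules, falls by 2.1 kcal/mol; both barriers are in electronic energy in the gas phase. The second changes the basis set of that functional as well: from B3LYP-D3(BJ)/def2-SVP to PBE0-D3(BJ)/def2-TZVP//B3LYP-D3(BJ)/def2-SVP the barrier, counted from the separated molecules, rises by 1.5 kcal/mol; both barriers are in electronic energy in the gas phase. The third brings in another functional with a basis set of its own: from B3LYP-D3(BJ)/def2-SVP to ωB97X-D/6-311+G(d,p)//B3LYP-D3(BJ)/def2-SVP the barrier, counted from the separated molecules, rises by 8.4 kcal/mol; both barriers are in electronic energy in the gas phase.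

Where does the step lead? The calculation finds a reaction energy that comes to -54.4 kcal/mol between the minima at the two ends of the path, in electronic energy at ωB97M-V/def2-TZVP//B3LYP-D3(BJ)/def2-SVP in the gas phase. The same minima show a reaction energy that comes to -58.1 kcal/mol between the minima at the two ends of the path, in electronic energy at B3LYP-D3(BJ)/def2-SVP in the gas phase.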